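`N[C:5](N)=[CH:3]C[O:9][C:6](=O)O`

A ring of four reacting atoms at the saddle point, C3, C5, C6 and O9, is the place to read in `N[C:5](N)=[CH:3]C[O:9][C:6](=O)O>>N[C:5](N)([C:6](=O)O)[C@H:3]1C[O:9]1`. What changes in this step is this: a carbon-carbon bond forms, a carbon-oxygen bond forms, a carbon-oxygen bond breaks and a carbon-carbon double bond becomes a single bond; the class of this step holds steps that start from one molecule, taken from a public data set and computed anew, that share one pattern of such changes with it. In the steps of one class the same bonds change and the same ones share an atom; the members have at most 10 non-hydrogen atoms. The reactant is an open chain with no ring and no formal charge on any atom. C5 carries two amino groups and no hydrogen, and a double bond joins it to C3. C3 bears one hydrogen and a methylene group, and that methylene group carries O9. O9 is the ester oxygen of a carbonic acid half ester: it is bonded to C6, which also bears a carbonyl oxygen and a hydroxyl group. In the reactant, C3 and O9 are linked through the methylene carbon, and C5 and C6 share no bond. Between these atoms, C6-O9 breaks, C6-C5 forms, C3-O9 forms and C5-C3 drops to a single bond. The product is an isomer of the reactant and holds a new three-membered oxirane ring made of C3, the methylene carbon and O9. C3 is now a stereocentre, drawn as one configuration, and C5 now bears four single bonds, one of them to the carboxylic acid group that C6 heads. In this class one molecule passes through the saddle point; its barriers here are measured from the minimum at the reactant end of the path, at B3LYP-D3(BJ)/def2-SVP, gas phase, on that level's own geometries and harmonic frequencies. No vibration is ever at rest; what all of them keep at absolute zero is the zero-point energy, and its change enters the barrier. This step's barrier goes from 92.5 kcal/mol in electronic energy to 89.4 kcal/mol with zero-point energy: by -3.1 kcal/mol. 120 of this class's steps give a median correction of -2.5 kcal/mol; their middle four fifths span -3.4 kcal/mol to -1.7 kcal/mol; the step told here lies inside that range. With only the electronic barrier of a further step in hand: take off 2.5 kcal/mol, keep 0.9 kcal/mol as margin; at least four of five counted steps lay inside. 92.5 kcal/mol less 2.5 kcal/mol leaves 90.0 kcal/mol; computed: 89.4 kcal/mol; the gap, 0.6 kcal/mol, lies inside the margin.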